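Which groups sit on the atoms that will react? In `CC(C)C[C:5]([C:7](C)=[O:9])=[C:1]=[O:8]` the ketene carbon C1 carries O8 and is joined to C5. C5 bears an isobutyl chain and an acetyl group, and the acetyl carbon C7 carries a methyl group and O9. In `CO[C:4]#[CH:2]` a methoxy group stands on C4 and a hydrogen on C2.

Which bonds can form between them? Each product as drawn holds a six-membered ring. Both paths pair C1 and O9 with the two carbons of the triple bond, and they differ in which end meets which. The substituted carbon at acyl oxygen path, `CC(C)C[C:5]([C:7](C)=[O:9])=[C:1]=[O:8].CO[C:4]#[CH:2]>>CO[c:4]1[o:9][c:7](C)[c:5](CC(C)C)[c:1](=[O:8])[cH:2]1`, joins O9 to C4 and C1 to C2, and its product is `COc1cc(=O)c(CC(C)C)c(C)o1`. The substituted carbon at ketene carbon path, `CC(C)C[C:5]([C:7](C)=[O:9])=[C:1]=[O:8].CO[C:4]#[CH:2]>>CO[c:4]1[c:1](=[O:8])[c:5](CC(C)C)[c:7](C)[o:9][cH:2]1`, joins O9 to C2 and C1 to C4, and its product is `COc1coc(C)c(CC(C)C)c1=O`.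

What might tell the two apart? The forecaster reasoned that C1 would be the electrophilic end and O9 the nucleophilic end of the ketene molecule. It reasoned that the methoxy group would make C2 electron-rich and that C4 would tolerate positive charge. The forecaster expected that C2 attacking C1 would be a matched pairing, with the positive charge next to the methoxy oxygen. It thought that C4 meeting C1 would be mismatched. The forecaster expected that the substituted carbon at acyl oxygen path would have the lower barrier, and it guessed a size for the gap between the two.

Unless something else is named, an energy here is an electronic energy at ωB97M-V/def2-TZVP on geometries from B3LYP-D3(BJ)/def2-SVP in the gas phase, and a barrier is counted from the separated molecules. The blind forecast that the substituted carbon at acyl oxygen path would have the lower barrier holds: the barrier in electronic energy above the separated molecules at ωB97M-V/def2-TZVP//B3LYP-D3(BJ)/def2-SVP in the gas phase on the substituted carbon at ketene carbon path, 27.3 kcal/mol, is higher than that on the substituted carbon at acyl oxygen path, 12.9 kcal/mol. Now the size of the gap. The blind forecast of 6.0 kcal/mol for the gap by which the substituted carbon at acyl oxygen path would lie below the other, both barriers taken in electronic energy above the separated molecules at ωB97M-V/def2-TZVP//B3LYP-D3(BJ)/def2-SVP in the gas phase, came out 8.4 kcal/mol too small. In the calculation, the substituted carbon at acyl oxygen path is favoured over the substituted carbon at ketene carbon path, of the paths computed, and the barrier in electronic energy above the separated molecules at ωB97M-V/def2-TZVP//B3LYP-D3(BJ)/def2-SVP in the gas phase of the substituted carbon at acyl oxygen path lies 14.4 kcal/mol below that of the substituted carbon at ketene carbon path. The same two transition states have a second pair of barriers: the barrier in electronic energy above the separated molecules at B3LYP-D3(BJ)/def2-SVP in the gas phase on the substituted carbon at ketene carbon path, 20.8 kcal/mol, is higher than that on the substituted carbon at acyl oxygen path, 7.2 kcal/mol. Each product has its own reaction energy: the reaction energy in electronic energy between the separate, relaxed molecules of the two sides at ωB97M-V/def2-TZVP//B3LYP-D3(BJ)/def2-SVP in the gas phase on the substituted carbon at ketene carbon path, -61.9 kcal/mol, is higher than that on the substituted carbon at acyl oxygen path, -73.1 kcal/mol.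

How far have the new bonds come at each transition state? Bond orders are Wiberg bond orders in the IAO basis and charges are IAO charges, at B3LYP-D3(BJ)/def2-SVP. The transition state is early in both paths. O9-C4 has covered 3% of the way to its product bond order at the transition state of the substituted carbon at acyl oxygen path, and C1-C2 has covered 27% of the way to its product bond order. At the transition state of the substituted carbon at acyl oxygen path, O9-C4 is less advanced than C1-C2. The rival path has its own pair of new bonds: O9-C2 has covered 18% of the way to its product bond order at the transition state of the substituted carbon at ketene carbon path, and C1-C4 has covered 31% of the way to its product bond order.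

What differs in the charges on the reacting atoms at these transition states? Start at C1: the charge on C1 at the transition state of the substituted carbon at ketene carbon path, 0.42 e, and that at the transition state of the substituted carbon at acyl oxygen path, 0.42 e, are about the same. The carbons of the triple bond come next, with a charge of -0.32 e on C2 at the transition state of the substituted carbon at acyl oxygen path and a charge of 0.27 e on C4. The rival path has a charge of -0.17 e on C2 at the transition state of the substituted carbon at ketene carbon path and a charge of 0.10 e on C4. At O9, the charge on O9 at the transition state of the substituted carbon at ketene carbon path, -0.44 e, is more positive than that at the transition state of the substituted carbon at acyl oxygen path, -0.50 e.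

Does the charge on O9 go along with the barrier here?

In this pair the lower barrier in electronic energy above the separated molecules at ωB97M-V/def2-TZVP//B3LYP-D3(BJ)/def2-SVP in the gas phase goes with the more negative charge on O9 at the transition state.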